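Groups on the reacting atoms, straight off the drawing: `FC(F)(F)c1cccc([C:2]#[N+:7][N-:8][C:3](c2ccccc2)=[O:5])c1>>FC(F)(F)c1cccc(-[c:2]2[o:5][c:3](-c3ccccc3)[n:8][n:7]2)c1`. C2 carries a phenyl ring with a trifluoromethyl group meta to the point of attachment, and C3 carries a plain phenyl ring. As drawn, from left to right, this step is a ring closure of an N-acyl nitrile imine to a 1,3,4-oxadiazole. Note for later, the reactant in detail. N7 has a formal plus charge, N8 has a formal minus charge, and the two are bonded to each other, so the molecule as a whole is neutral. Along the backbone, C2 is triple-bonded to N7, N7 is singly bonded to N8, N8 is singly bonded to C3, and C3 is the carbonyl carbon, doubly bonded to O5. These five atoms make an open chain, with C2 at one end and O5 at the other. C2 has two neighbours, its aryl ring and N7. O5 has one neighbour, C3. Nothing on the chain bears a hydrogen. One molecule stands on the left and one on the right, with the same atoms on both sides.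

Now the bonds. C2-O5 forms, and this joins the two ends of the chain. C3-O5 drops to a single bond. N8-C3 rises to a double bond. C2-N7 is triple on the left and part of the ring on the right. The bond between the two nitrogens is drawn single on both sides, and no bond is drawn breaking. The formal charges on N7 and N8 are gone on the right. What is new in the product is a five-membered ring, the oxadiazole, with O5 bonded to both C2 and C3, and each of these two carbons bearing its aryl ring.

B3LYP-D3(BJ)/def2-SVP for energies, geometries and harmonic frequencies alike, an ideal gas at 298.15 K and 1 atm; in this class one molecule passes through the saddle point, and barriers count from the reactant at its lowest located minimum. A Gibbs free energy of activation adds to the electronic barrier the changes in zero-point energy, thermal enthalpy and, times minus the temperature, entropy. This reaction's barrier: 6.3 kcal/mol in electronic energy, 7.7 kcal/mol in free energy; the correction is +1.4 kcal/mol. By itself the entropy term is +2.4 kcal/mol: on one molecule's way to the saddle point, translation and nearly all rotation stay as they were. 97 reactions of the class are counted: their median correction is +0.8 kcal/mol, and four of five run from +0.4 kcal/mol to +1.4 kcal/mol; here it lies at the upper end of that range. Adding 0.8 kcal/mol to the electronic barrier of each of these reactions gave the one in free energy to within 0.6 kcal/mol in at least four cases in five: the margin to keep. 6.3 kcal/mol plus 0.8 kcal/mol makes 7.1 kcal/mol; computed: 7.7 kcal/mol; the gap, 0.6 kcal/mol, lies inside the margin.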